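Student: In `COc1ccc([C:3]#[N+:6][N-:2][C:5](OC)=[O:8])cc1>>COc1ccc(-[c:3]2[o:8][c:5](OC)[n:2][n:6]2)cc1`, which bonds have to be made and which broken, and between which labelled atoms?

Tutor: Nothing has to be broken outright. The one bond to be made is C3-O8, and the other bonds that change keep their atoms and change their drawn order.

As drawn, from left to right, this step is a ring closure of an N-acyl nitrile imine to a 1,3,4-oxadiazole. The ring closes through the carbonyl oxygen of the alkoxycarbonyl group on nitrogen, not through that group's alkoxy oxygen.

Take the left side of the arrow. The reactant is an open chain of five labelled atoms. C3 bears an aryl ring, and that ring carries a methoxy group para to C3. C3 is triple-bonded to N6, N6 is single-bonded to N2, N2 is single-bonded to C5, and C5 is double-bonded to O8. N6 bears a formal plus charge and N2 a formal minus charge. C5 has a methoxy group as its third partner.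

Now the right side. The product is a five-membered ring of two carbons, two nitrogens and one oxygen, and it has no formal charges. Its atoms run C3, O8, C5, N2, N6 and back to C3. C3 and O8 are the two ends of the chain, so the new C3-O8 bond closes the ring and gives C3 a third partner beside its aryl ring and N6. In a Kekulé drawing of the ring, C5-O8 drops to a single bond and N2-C5 rises to a double bond. C3-N6 is drawn double there in place of triple.

A reaction energy is the difference between the reactant and the product, each at its lowest located minimum; electronic energies in the gas phase are used throughout; the geometries come from B3LYP-D3(BJ)/def2-SVP and stay the same at both levels. At B3LYP/def2-SVP this step's reaction energy is -20.7 kcal/mol; at B3LYP-D3(BJ)/def2-SVP it is -21.7 kcal/mol, a shift of -1.0 kcal/mol. Among the 134 steps counted for this class, the shift has a median of -0.9 kcal/mol, eight of ten from -1.0 kcal/mol to -0.5 kcal/mol; this step, one of those counted, lies at the lower end of that span. On a further step of the class, the class's rule gives its reaction energy at B3LYP-D3(BJ)/def2-SVP as the one at B3LYP/def2-SVP less 0.9 kcal/mol, with a margin of 0.4 kcal/mol, that span's farthest reach from its median; the margin is on the shift between the two levels alone, not on how accurate either level is. This step by the rule: -20.7 kcal/mol less 0.9 kcal/mol comes to -21.6 kcal/mol, where B3LYP-D3(BJ)/def2-SVP gives -21.7 kcal/mol, a gap of 0.1 kcal/mol, inside the margin. On the same geometries the more reliable ωB97M-V/def2-TZVP gives this step a reaction energy of -30.2 kcal/mol.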